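Two bonds have to be made in `CCOC(=O)[C:9]#[N+:4][O-:1].CCO[C:6]#[CH:7]>>CCOC(=O)[c:9]1[n:4][o:1][cH:7][c:6]1OCC`: C9-C6 and O1-C7. None is drawn as broken. C9 carries the ester group and is joined to N4, and N4 is joined to O1, which gives a chain of three atoms with a formal positive charge on N4 and a negative one on O1. C6 carries the ethoxy group and C7 carries a hydrogen, and these two carbons are joined by a triple bond. C9 meets C6 and O1 meets C7, so C9, N4, O1, C7 and C6 make up the five-membered ring of the product.

The step drawn here, read from left to right, is a 1,3-dipolar cycloaddition of a nitrile oxide to an alkyne.

Where does the saddle point of this step come from? The saddle point, at which the reacting atoms form a ring of five atoms, and the minima on both sides were optimised at B3LYP-D3(BJ)/def2-SVP in the gas phase. Each further level is a single point on those geometries.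

How high is the barrier at the level of the geometry, and what reaction energy comes with it? Energies are given in electronic energy at B3LYP-D3(BJ)/def2-SVP in the gas phase and a barrier is counted from the separated molecules, unless something else is named. On the way from `CCOC(=O)C#[N+][O-]` and `C#COCC` to `CCOC(=O)c1nocc1OCC` the calculation finds an 11.9 kcal/mol barrier in electronic energy above the separated molecules at B3LYP-D3(BJ)/def2-SVP in the gas phase. The whole step comes to a -84.5 kcal/mol reaction energy in electronic energy between the separate, relaxed molecules of the two sides at B3LYP-D3(BJ)/def2-SVP in the gas phase.

What does M06-2X/6-31G(d) give for the same saddle point and the same two ends? For the saddle point there is a 15.3 kcal/mol barrier in electronic energy above the separated molecules at M06-2X/6-31G(d)//B3LYP-D3(BJ)/def2-SVP in the gas phase. The whole step stands at a -93.2 kcal/mol reaction energy in electronic energy between the separate, relaxed molecules of the two sides at M06-2X/6-31G(d)//B3LYP-D3(BJ)/def2-SVP in the gas phase. How far apart are the two barriers? Set against B3LYP-D3(BJ)/def2-SVP, M06-2X/6-31G(d)//B3LYP-D3(BJ)/def2-SVP raises the barrier, counted from the separated molecules, by 3.4 kcal/mol; both barriers are in electronic energy in the gas phase.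

The last level to ask is ωB97X-D/def2-SVP: what is the barrier there, and what the reaction energy? Its single point on the saddle point comes out as a 16.0 kcal/mol barrier in electronic energy above the separated molecules at ωB97X-D/def2-SVP//B3LYP-D3(BJ)/def2-SVP in the gas phase. For the two ends of the step the number is a -90.5 kcal/mol reaction energy in electronic energy between the separate, relaxed molecules of the two sides at ωB97X-D/def2-SVP//B3LYP-D3(BJ)/def2-SVP in the gas phase. And the distance from the level of the geometry? Set against B3LYP-D3(BJ)/def2-SVP, ωB97X-D/def2-SVP//B3LYP-D3(BJ)/def2-SVP raises the barrier, counted from the separated molecules, by 4.1 kcal/mol; both barriers are in electronic energy in the gas phase.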